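You asked: which bonds change in each of these two computed steps, and how high is each barrier?

Let us look at the first structure as drawn, before anything changes. It is `OC12CN1NO2`, and with labels on the atoms that take part it is written `C1[N:9]2[NH:4][O:5][C:3]12[OH:1]`. The molecule is two rings fused along one bond, one ring of three atoms and one of four. C3 is the hub: it holds the hydroxyl oxygen O1, the ring oxygen O5, the nitrogen N9 and an unlabelled methylene carbon. That methylene carbon is bonded to N9 as well, and these three atoms make the one ring. N9 is bonded on to N4, which bears a hydrogen, and N4 is bonded to O5; with C3 these make the other ring. The bond between C3 and N9 belongs to both rings. The drawing has single bonds throughout and carries no formal charge.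

Which of several like atoms carries a label into the next step is our convention, no finding; otherwise an atom keeps its label throughout. From the first structure to the last, by the labels: O1-N4 is there at the end and was not at the start; N4-O5 and C3-O1 were there at the start and are not at the end; C3-N9 breaks and forms again on the way.

That leaves the questions for each step in turn. Which molecule does each set of bond changes give? How far has each changing bond come at its saddle point? How high is each barrier, and where does the whole chain stand in energy once the steps are joined?

Take the first step. In step 1 C3-N9 and N4-O5 break. Look at what that does to the drawing. C3-N9 is the bond shared by both rings; it breaks, and the ring with the methylene carbon opens. N4-O5 breaks too, and these are two opposite sides of the ring of C3, N9, N4 and O5. The product is `[H]/N=N\CC(=O)O`, with labels `[H]/[N:4]=[N:9]\C[C:3](=[O:5])[OH:1]`. It is an open chain. C3-O5 rises to a double bond, and with the hydroxyl oxygen O1 beside it C3 is now the carbon of a carboxylic acid group. N9-N4 rises to a double bond as well. N4 bears a hydrogen, and N9 holds the methylene carbon that links it to C3.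

Now the energies need a convention. At B3LYP-D3/TZVP in the gas phase, all energies are electronic energies, without zero-point or thermal corrections; a barrier counts from the molecule before its step, optimised on its own. The RGD1 data set reports no path followed from any of these saddle points at a DFT level: it tied each to its reaction by a trained classifier; the energies, at B3LYP-D3/TZVP, are the set's; the bond orders and charges, at B3LYP-D3(BJ)/def2-SVP on its geometries, are ours. The data set lists step 1 in the opposite direction: there the side told here as the reactant is listed as the product, and the barrier told here is counted from the data set's own energies of the saddle point and of that side.

For this opening of both rings the computed result is a barrier of 8.4 kcal/mol for step 1. What does the saddle point look like? By bond order is meant the Wiberg bond order in the IAO basis, by charge the IAO charge, at B3LYP-D3(BJ)/def2-SVP on the data set's geometries. The reacting atoms form a ring of four atoms there, and the optimised structure has lengths of 1.85 Å for C3-N9 and 1.59 Å for N4-O5 at the saddle point of step 1. The two breaking bonds show a C3-N9 bond order of 0.48 and an N4-O5 bond order of 0.78. The other two sides of that ring have a C3-O5 bond order of 1.13 and an N9-N4 bond order of 1.12. For the step as a whole the calculation finds a reaction energy of -81.1 kcal/mol for step 1. From this acid there are two directions to look in. From the product of step 1 the way back is lower than the way on: 89.5 kcal/mol back over step 1's saddle point, 92.5 kcal/mol on over step 2's.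

Now the second step, which has the open chain `[H]/[N:4]=[N:9]\C[C:3](=[O:5])[OH:1]` as its reactant. In step 2 C3-N9 and O1-N4 form and C3-O1 breaks. By its label, N9 is the nitrogen next to the methylene carbon, and C3 is the acid carbon on the other side of that methylene. When C3-N9 forms, a ring closes from these three atoms. C3-O1 breaks and O1-N4 forms: the hydroxyl group is on C3 in the reactant and on N4 in the product. The product is `O=C1CN1NO`, with labels `C1[N:9]([NH:4][OH:1])[C:3]1=[O:5]`. It has one ring, of three atoms. C3 in that ring has O5 as its carbonyl oxygen. N9 in that ring holds N4 outside it, and N4 bears a hydrogen and the hydroxyl oxygen O1. N9-N4 drops to a single bond.

In the calculation this step has a barrier of 92.5 kcal/mol for step 2. The way back has a reverse barrier of 30.4 kcal/mol for step 2, and the step as told has a reaction energy of 62.1 kcal/mol for step 2. At its saddle point the reacting atoms form a ring of four atoms, with lengths of 1.83 Å for C3-N9 and 1.71 Å for O1-N4 and 2.03 Å for C3-O1 at the saddle point of step 2. How far has each bond come? The two forming bonds show a C3-N9 bond order of 0.44 and an O1-N4 bond order of 0.67. The breaking bond shows a C3-O1 bond order of 0.31, and between the two nitrogens there is an N9-N4 bond order of 1.29.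

With the last structure reached, the two steps can be set on one scale. We have joined these steps, which the data set holds as separate entries: one entry's product is the next entry's reactant, and its energies in the two entries agree within 0.05 kcal/mol. The numbers do not say that a molecule would take this road. How is the height of a saddle point built on that scale? The product of step 1 lies 81.1 kcal/mol below the starting molecule; step 2's barrier is 92.5 kcal/mol; so its saddle point lies 11.4 kcal/mol above the starting molecule. As for the top of the profile, the highest point of this chain is the saddle point of step 2, 11.4 kcal/mol above the starting molecule. As for the last structure, this chain ends 19.0 kcal/mol below the starting molecule. And on the barriers themselves: step 2 has the largest barrier, 92.5 kcal/mol, which is also the largest rise to any later saddle point: judged by electronic energy, it is the slowest step of this chain.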